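`[CH:3]#[N+:9][CH2-:2].CN(C)/[CH:4]=[CH:1]/C#N`

Bonds to make: C3-C4 and C2-C1, in `[CH:3]#[N+:9][CH2-:2].CN(C)/[CH:4]=[CH:1]/C#N>>CN(C)[C@H:4]1[CH:3]=[N:9][CH2:2][C@@H:1]1C#N`. The step drawn here, read from left to right, is a 1,3-dipolar cycloaddition of a nitrile ylide to an alkene. No bond is drawn as gone outright; two multiple bonds each lose one bond instead. The left side has two molecules. The ylide is a three-atom chain: C3 carries one hydrogen and is triple-bonded to N9, N9 has the formal plus charge, and C2 is a methylene end with the formal minus charge. The alkene has one hydrogen each on C4 and C1, and its two substituents are drawn trans across the double bond. C4 carries a dimethylamino group and C1 a cyano group. The right side is one molecule with no formal charges left. Its five-membered ring runs C4, C3, N9, C2, C1 and back to C4. C4-C1 drops to a single bond. C3 and N9 end up joined by a double bond, where the left side has them triple-bonded. C4 and C1 are now adjacent stereocentres in the ring, each drawn with a defined configuration. The two levels differ in how the energy is computed, not in the structures: the geometries are those of B3LYP-D3(BJ)/def2-SVP; electronic energies in the gas phase are used throughout; each reaction energy is taken between the separate, relaxed molecules of the two sides. This step's reaction energy is -55.8 kcal/mol at B3LYP-D3(BJ)/def2-SVP and -64.8 kcal/mol at ωB97M-V/def2-TZVP: the reaction energy shifts by -9.0 kcal/mol. In this class, with 262 steps counted, the median shift is -6.6 kcal/mol, with eight of ten between -7.9 kcal/mol and -5.8 kcal/mol; this step is among those counted and lies under that span. As to a further step of the class, the class's rule gives that step's reaction energy at ωB97M-V/def2-TZVP as the one at B3LYP-D3(BJ)/def2-SVP less 6.6 kcal/mol, give or take 1.3 kcal/mol, as far as that span reaches from the median; that margin is on the change of level alone. Worked on this step, -55.8 kcal/mol less 6.6 kcal/mol makes -62.4 kcal/mol, against -64.8 kcal/mol at ωB97M-V/def2-TZVP, a gap of 2.4 kcal/mol, outside the margin.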